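`COC1=[CH:6][C@H:1]2[N:10]=[N:5][C@:3]1(C)[N:7]=[N:9]2`

A methyl group sits on bridgehead C3, a hydrogen sits on bridgehead C1, and a methoxy group sits on the ring carbon next to C3, in the step `COC1=[CH:6][C@H:1]2[N:10]=[N:5][C@:3]1(C)[N:7]=[N:9]2>>COc1[c:3](C)[n:5][n:10][cH:1][cH:6]1.[N:9]#[N:7]`. The step drawn here, read from left to right, is a retro-Diels-Alder loss of dinitrogen from the bicyclic adduct of an azine and an alkyne. The reactant is a bicycle in which three two-atom bridges join C1 and C3: the nitrogen-nitrogen double bond N7-N9, the nitrogen-nitrogen double bond N10-N5, and the carbon-carbon double bond between C6 and the methoxy-bearing carbon. C6 carries a hydrogen. C3-N7 and N9-C1 break, and the N7-N9 bridge leaves as dinitrogen, with a triple bond where the reactant has a double bond. What remains is one six-membered ring made of C1, C6, the methoxy-bearing carbon, C3, N5 and N10, with its two nitrogens side by side. C3-N5, C1-N10 and C1-C6, drawn single in the reactant, gain double-bond character in this ring, and N10-N5 loses double-bond character. In the product C3 bears its methyl group beside N5, and C1 bears its hydrogen beside N10. Gas phase, electronic energies, barriers from the reactant at its lowest located minimum; the geometries come from B3LYP-D3(BJ)/def2-SVP. Between B3LYP-D3(BJ)/def2-SVP and B3LYP-D3(BJ)/def2-TZVP this step's barrier moves by -0.5 kcal/mol: from 1.0 kcal/mol to 0.5 kcal/mol. The median move among 54 steps of its class computed alike is -0.5 kcal/mol; eight of ten are found in the span from -0.6 kcal/mol to -0.4 kcal/mol: this step lies inside that span. The barrier at B3LYP-D3(BJ)/def2-TZVP of a next step computed alike is estimated by its barrier at B3LYP-D3(BJ)/def2-SVP with the class's median added, give or take 0.1 kcal/mol: among the steps counted the allowance covered eight of ten or more. If nothing is added, this step's barrier at B3LYP-D3(BJ)/def2-SVP is 0.5 kcal/mol off the one at B3LYP-D3(BJ)/def2-TZVP; the sum comes to 0.5 kcal/mol with the median, 0.0 kcal/mol away: within the allowance. This step is one of the 54 steps counted.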